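Take a look at the reaction as drawn, `C[C:1]1=[CH:9][C@@H:4]([Si:7](C)(C)C)[CH:6]=[CH:8]1>>C[C:1]1=[CH:8][C@H:6]([Si:7](C)(C)C)[CH:4]=[CH:9]1`, and begin with what sits on the reacting atoms. What does C4 carry? It bears a trimethylsilyl group, joined through Si7, and one hydrogen. Its two ring neighbours are C6 and C9, each with one hydrogen of its own and each in a ring double bond: C6 to C8, and C9 to C1. C8 also carries one hydrogen. And C1? It carries a methyl group, the one carbon substituent on the ring, and it stands two ring bonds away from C4, on the side of C9. The silicon itself holds three methyl groups.

The step drawn here, read from left to right, is a [1,5]-sigmatropic shift of a silyl group around a cyclopentadiene ring.

Now go through the step bond by bond. Both molecules are five-membered carbon rings with two double bonds, so you can lay one over the other and ask what has moved. Which bond forms? Si7-C6 forms, and the silicon ends up on the ring neighbour of the carbon that held it. Which bond breaks? Si7-C4 breaks in the same step. The three methyl groups stay on the silicon throughout, and you will see that each of the four ring hydrogens stays on its carbon as well.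

What happens to the double bonds? C4-C9 rises to a double bond, and so does C8-C1. C6-C8 drops to a single bond, and so does C1-C9. Follow C4: in the reactant it holds silicon and hydrogen, and in the product it holds hydrogen and belongs to a double bond. C6 goes the opposite way, from a double-bonded ring carbon with one hydrogen to the carbon that holds silicon and hydrogen. C1 keeps its methyl group and stands in a double bond on both sides, with C9 as its partner in the reactant and C8 in the product.

Now compare the two plain structures. In each, the carbon bearing silicon lies two ring bonds from the carbon bearing methyl, and the connections match atom for atom. The two drawings differ in the handedness mark at the silicon-bearing carbon, so the product is the mirror image of the reactant.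

Counted from the minimum at the reactant end of the path, the energies are electronic, at B3LYP-D3(BJ)/def2-SVP in the gas phase; how far a bond has come is measured by the share made of its change in Wiberg bond order from end to end of the path. The step has a barrier of 15.7 kcal/mol and a reaction energy of 0.0 kcal/mol. The saddle point has Si7-C6 at 2.20 Å (bond order 0.38) and Si7-C4 at 2.20 Å (bond order 0.39). There the two forming and breaking bonds have come 50% of their way on the mean; in its class, 152 steps computed alike, the median is 51% and eight of ten lie between 49% and 54%: this step lies at the lower edge of that span. Up to a reaction energy of +1.4 kcal/mol, their median, these steps make up the half with the lower reaction energies, with saddle points at a median of 50%; the other half at 52%: in this class the bonds have come less far at the saddle points of the steps with the lower reaction energies; this step is of the half with the lower reaction energies. Its class beside two others computed alike, in the order of their median reaction energies; each gives that median and the median of how far the bonds have come at the saddle points: 78 steps of the kind a Diels-Alder reaction with an alkyne as the dienophile: -54.9 kcal/mol, 29%; 68 steps of the kind a [2+2] cycloaddition of two ketenes to a cyclobutane-1,3-dione: -27.8 kcal/mol, 39%; this step's own class, 152 steps: +1.4 kcal/mol, 51%.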